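`COC(=O)C[C:3](=[CH2:6])[CH2:4][S@@:7](C)=[O:9]>>COC(=O)C[C:3]([CH2:6][O:9][S:7]C)=[CH2:4]`

`CC(=O)N(C)[C:3](=[CH2:6])[CH2:4][S@@:7](C)=[O:9]>>CC(=O)N(C)[C:3]([CH2:6][O:9][S:7]C)=[CH2:4]`

The pair shown is made of two reactions of a single class: each time, from left to right as drawn, a [2,3]-sigmatropic rearrangement of an allylic sulfoxide or selenoxide (the Mislow-Evans type).

In the (methoxycarbonyl)methyl member and the acetyl(methyl)amino member alike, the left-hand side is an allylic sulfoxide: C3 is double-bonded to the terminal methylene carbon C6 and single-bonded to the methylene carbon C4, and C4 carries the sulfur S7, which bears a methyl group and the oxygen O9. On the right-hand side of each, O9 links C6 to S7, and C4 is the terminal methylene carbon on C3. The new bond is C6-O9, and C4-S7 is lost. C3-C4 rises to a double bond, C6-C3 drops to a single bond, and S7-O9 drops to a single bond. The group that is changed stands on C3. In the (methoxycarbonyl)methyl member it is a methylene carbon bearing a methyl ester; in the acetyl(methyl)amino member it is a nitrogen, bonded directly to C3, bearing a methyl group and an acetyl group. Its place is the same on both sides of each reaction: on an atom whose bonds change, with C4 and C6 as the neighbours of that atom.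

Both reaction energies are defined alike: the difference between the reactant and the product, each at its lowest located minimum, with the left-hand side subtracted; which member has the lower, that is the more negative, reaction energy is said only for differences above 1.0 kcal/mol; the structures of reactants and products were optimised once, at B3LYP-D3(BJ)/def2-SVP, and both levels use them; what is compared throughout is the electronic reaction energy in the gas phase. At M06-2X/def2-TZVP, -0.3 kcal/mol is computed as the reaction energy of the (methoxycarbonyl)methyl member, -0.8 kcal/mol as that of the acetyl(methyl)amino member: too close to call, the difference being 0.5 kcal/mol. At ωB97M-V/def2-TZVP the reaction energy of the (methoxycarbonyl)methyl member is 2.1 kcal/mol and that of the acetyl(methyl)amino member 1.0 kcal/mol; the acetyl(methyl)amino member's reaction energy is the lower of the two, by 1.1 kcal/mol. The difference, the acetyl(methyl)amino member's reaction energy less the (methoxycarbonyl)methyl member's, is itself a reaction energy: that of a formal exchange, the acetyl(methyl)amino member's reaction run forwards and the (methoxycarbonyl)methyl member's run backwards. On going from M06-2X/def2-TZVP to ωB97M-V/def2-TZVP the reaction energy of the (methoxycarbonyl)methyl member shifts by +2.4 kcal/mol, the one of the acetyl(methyl)amino member by +1.8 kcal/mol; the difference was -0.5 kcal/mol and becomes -1.1 kcal/mol: a change of 0.6 kcal/mol. From 130 reactions of this class 155 pairs were formed and counted: the median sizes are 1.7 kcal/mol for the shift of a reaction energy and 0.3 kcal/mol for the change of a difference; in eight pairs out of ten the change stays at 0.5 kcal/mol or less; ranking is possible at M06-2X/def2-TZVP for 96 pairs: at ωB97M-V/def2-TZVP the ranking comes out the same in 83, opposite in none, too close to call in 13; this pair is one of the pairs counted for the class. For a pair of the class that was not counted, estimate the difference at ωB97M-V/def2-TZVP by the one at M06-2X/def2-TZVP; eight times out of ten the two lie within 0.5 kcal/mol; the lower member stays the lower in 83 of 96 pairs that can be ranked; single reaction energies are shifted at least twice as much, 1.7 kcal/mol against 0.3 kcal/mol in the median; the counts compare one setting with the other and give no verdict on either level. Carried over unchanged, this pair's difference would be off by 0.6 kcal/mol, outside the 0.5 kcal/mol allowed; the call is too close at M06-2X/def2-TZVP; at ωB97M-V/def2-TZVP the lower reaction energy belongs to the acetyl(methyl)amino member.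

How often such an estimate holds was counted on some computed cases of the class; for further cases it may hold less often.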